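A: In `F[C@H:1]1[CH:8]=[CH:2][O:6]1>>F/[CH:1]=[CH:8]\[CH:2]=[O:6]`, O6-C1 breaks, O6-C2 rises to a double bond, C8-C1 rises to a double bond and C2-C8 drops to a single bond. As drawn, from left to right, this step is a four-electron ring opening of a 2H-oxete.

B: So the four-membered ring of the reactant opens to a chain with fluorine at one end and oxygen at the other. How high is the saddle point on the way there? And what happens to that number when the kind of energy, the level or the medium changes?

A: Let us fix our terms: energies are given in electronic energy at ωB97M-V/def2-TZVP//B3LYP-D3(BJ)/def2-SVP in the gas phase, unless something else is named, and a barrier is counted from the reactant at its lowest located minimum. The calculation assigns this step a barrier of 33.5 kcal/mol in electronic energy above the reactant at its lowest located minimum at ωB97M-V/def2-TZVP//B3LYP-D3(BJ)/def2-SVP in the gas phase.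

B: That is the electronic energy alone. What comes with the vibrations?

A: Zero-point energy leaves the step with a barrier of 31.7 kcal/mol in electronic energy with zero-point energy above the reactant at its lowest located minimum at ωB97M-V/def2-TZVP//B3LYP-D3(BJ)/def2-SVP in the gas phase. Moving on to enthalpy, the step carries a barrier of 31.7 kcal/mol in enthalpy above the reactant at its lowest located minimum at ωB97M-V/def2-TZVP//B3LYP-D3(BJ)/def2-SVP in the gas phase.

B: And free energy?

A: The harmonic treatment brings a barrier of 31.5 kcal/mol in free energy (harmonic, 1 atm) above the reactant at its lowest located minimum at ωB97M-V/def2-TZVP//B3LYP-D3(BJ)/def2-SVP in the gas phase. With the low modes handled after Grimme, the step shows a barrier of 31.5 kcal/mol in free energy (low modes after Grimme, 1 atm) above the reactant at its lowest located minimum at ωB97M-V/def2-TZVP//B3LYP-D3(BJ)/def2-SVP in the gas phase.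

B: What does the standard state refer to?

A: A standard state names the reference concentration of a dissolved species, or the reference pressure of a gas, to which its free energy is referred. On the molar choice, the harmonic treatment yields a barrier of 31.5 kcal/mol in free energy (harmonic, 1 M) above the reactant at its lowest located minimum at ωB97M-V/def2-TZVP//B3LYP-D3(BJ)/def2-SVP in the gas phase. The Grimme treatment on that choice yields a barrier of 31.5 kcal/mol in free energy (low modes after Grimme, 1 M) above the reactant at its lowest located minimum at ωB97M-V/def2-TZVP//B3LYP-D3(BJ)/def2-SVP in the gas phase.

B: And at the level of the geometry itself?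

A: There, going from electronic energy to free energy (harmonic, 1 atm) at B3LYP-D3(BJ)/def2-SVP in the gas phase lowers the barrier, counted from the reactant at its lowest located minimum, by 1.9 kcal/mol.

B: Now keep the geometries and change the level. What comes out?

A: On the geometries optimised at B3LYP-D3(BJ)/def2-SVP, the saddle point's and those of the minima on both sides, the barrier in electronic energy above the reactant at its lowest located minimum in the gas phase comes to 29.7 kcal/mol at B3LYP-D3(BJ)/def2-SVP, 29.4 kcal/mol at B3LYP/6-31G(d), 36.9 kcal/mol at M06-2X/def2-TZVP, 33.7 kcal/mol at PBE0-D3(BJ)/def2-SVP and 33.5 kcal/mol at ωB97M-V/def2-TZVP.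

B: Take them one at a time against the geometry's own level.

A: To begin, set against B3LYP-D3(BJ)/def2-SVP, B3LYP/6-31G(d)//B3LYP-D3(BJ)/def2-SVP moves the barrier, counted from the reactant at its lowest located minimum, by 0.3 kcal/mol, which counts as about the same, both in electronic energy in the gas phase. Next, set against B3LYP-D3(BJ)/def2-SVP, PBE0-D3(BJ)/def2-SVP//B3LYP-D3(BJ)/def2-SVP raises the barrier, counted from the reactant at its lowest located minimum, by 4.0 kcal/mol, both in electronic energy in the gas phase. Then, set against B3LYP-D3(BJ)/def2-SVP, M06-2X/def2-TZVP//B3LYP-D3(BJ)/def2-SVP raises the barrier, counted from the reactant at its lowest located minimum, by 7.1 kcal/mol, both in electronic energy in the gas phase.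

B: What about a continuum around the molecule?

A: Four models are on hand. To begin, going from the gas phase to a conductor-like polarizable continuum model of toluene at B3LYP-D3(BJ)/def2-SVP, in electronic energy, moves the barrier, counted from the reactant at its lowest located minimum, by 0.7 kcal/mol, which counts as about the same. Next, going from the gas phase to the SMD (solvation model based on density) continuum model of toluene at B3LYP-D3(BJ)/def2-SVP, in electronic energy, moves the barrier, counted from the reactant at its lowest located minimum, by 0.2 kcal/mol, which counts as about the same. Then, going from the gas phase to a conductor-like polarizable continuum model of acetonitrile at B3LYP-D3(BJ)/def2-SVP, in electronic energy, lowers the barrier, counted from the reactant at its lowest located minimum, by 1.3 kcal/mol. Finally, going from the gas phase to the SMD (solvation model based on density) continuum model of acetonitrile at B3LYP-D3(BJ)/def2-SVP, in electronic energy, moves the barrier, counted from the reactant at its lowest located minimum, by 0.8 kcal/mol, which counts as about the same.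

B: Where does the step lead?

A: The opening has a reaction energy in electronic energy between the minima at the two ends of the path at B3LYP-D3(BJ)/def2-SVP in the gas phase that comes to -24.0 kcal/mol. It also has a reaction energy in electronic energy between the minima at the two ends of the path at ωB97M-V/def2-TZVP//B3LYP-D3(BJ)/def2-SVP in the gas phase that comes to -18.7 kcal/mol.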